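Which bonds have to be made and broken to take `O=[c:1]1[o:5][c:6](-c2ccc(-c3ccccc3Cl)s2)[n:9][s:4]1>>O=[C:1]=[O:5].Clc1ccccc1-c1ccc([C:6]#[N+:9][S-:4])s1` from left to right?

The step drawn here, read from left to right, is a loss of carbon dioxide from a 1,3,4-oxathiazol-2-one to a nitrile sulfide.

Two bonds break: C6-O5 and S4-C1. No new bond joins atoms that stand apart in the reactant. Two bonds that stay change their order: C1-O5 rises to a double bond, and C6-N9 rises to a triple bond.

What does the ring look like? In `O=[c:1]1[o:5][c:6](-c2ccc(-c3ccccc3Cl)s2)[n:9][s:4]1` the ring has five atoms, in the sequence C1, O5, C6, N9, S4, and S4 closes back onto C1. It holds two carbons and one each of oxygen, nitrogen and sulfur.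

What sits at the reacting atoms? C1 bears the exocyclic oxygen of the carbonyl group and has O5 and S4 as its ring neighbours. C6 bears the one substituent of the ring, a thiophene joined through a carbon beside its sulfur. The other carbon beside that sulfur carries a phenyl ring, with a chlorine on the carbon ortho to the link between the two rings. O5, N9 and S4 bear nothing beyond their ring neighbours. The thiophene sulfur is unlabelled and stands outside the bonds that change.

What is new in the products? The ring is gone, and two molecules stand in its place. In `O=[C:1]=[O:5]` C1 bears two oxygens and nothing else, O5 among them. In `[S-:4][N+:9]#[C:6]c1ccc(-c2ccccc2Cl)s1` C6 bears N9 and the thiophene, N9 carries a formal positive charge, and S4, now at the end of the chain, carries a formal negative charge.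

The geometries come from B3LYP-D3(BJ)/def2-SVP; the barriers, electronic energies in the gas phase, count from the reactant at its lowest located minimum.

41.1 kcal/mol at M06-2X/def2-TZVP, 42.4 kcal/mol at ωB97M-V/def2-TZVP: this step's barrier moves by +1.3 kcal/mol between the two.

Of its class 170 steps are computed alike: for them that move has a median of +1.1 kcal/mol, and eight of ten lie between +0.7 kcal/mol and +1.2 kcal/mol: this step lies over the upper end of that span.

The barrier at M06-2X/def2-TZVP with the class's median added came within 0.4 kcal/mol of the barrier at ωB97M-V/def2-TZVP in eight of ten or more of these steps: allow for as much on a next step of the class.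

For this step too the sum came within the allowance: 42.2 kcal/mol, 0.2 kcal/mol from its barrier at ωB97M-V/def2-TZVP; that allowance is the span's longer side: a step can lie beyond the nearer end of the span and within the allowance; taken as it is, the barrier at M06-2X/def2-TZVP misses that at ωB97M-V/def2-TZVP by 1.3 kcal/mol; this step is itself among the 170 steps counted.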